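Start from the drawing, with the groups on and next to the reacting atoms: `CC(=O)N(C)c1cccc([C:3]2=[CH:9][C:4](=[O:1])[C:6](=[O:2])[O:5]2)c1>>CC(=O)N(C)c1cccc([C:3]([CH:9]=[C:4]=[O:1])=[O:5])c1.[C-:6]#[O+:2]`. The step drawn here, read from left to right, is a loss of carbon monoxide from a furan-2,3-dione to an alpha-oxoketene.

The left side is one neutral molecule. Its heterocycle is a five-membered ring of C3, C9, C4, C6 and O5. C3 carries the aryl group, is bonded to the ring oxygen O5, and has a double bond to C9. C9 bears a hydrogen; C3, C4 and C6 bear none. C4 and C6 are neighbouring carbonyl carbons: C4 holds O1 and C6 holds O2, each oxygen drawn with a double bond. C6 is also bonded to O5, so it stands between the ring oxygen and C4. The aryl group is a benzene ring with two substituents in a meta relationship: the heterocycle on one carbon, and on the other an amide nitrogen that carries a methyl group and an acetyl group. These atoms have no labels, and their bonds are the same on both sides.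

Two bonds break: O5-C6 and C6-C4. The ring is open, and C6 is lost with O2 as carbon monoxide. C6-O2 is a double bond on the left and a triple bond on the right, with a formal negative charge on C6 and a formal positive charge on O2. In the open chain, O5-C3 rises to a double bond, and C3 is a ketone carbon holding the aryl group and O5. C9-C3 drops to a single bond, and C4-C9 rises to a double bond. C9 keeps its hydrogen. C4 now stands between C9 and O1, with a double bond to each; C4-O1 is drawn double on both sides.

B3LYP-D3(BJ)/def2-SVP, gas phase, for energies, geometries and harmonic frequencies alike; in this class one molecule passes through the saddle point, and both barriers count from the reactant at its lowest located minimum. Vibrations keep half a quantum each even at absolute zero: the zero-point energy; its change on the way to the saddle point goes into the barrier. In electronic energy 28.5 kcal/mol, with zero-point energy 25.7 kcal/mol: this reaction's correction comes to -2.8 kcal/mol. 313 reactions counted for the class: a median correction of -2.8 kcal/mol, four in five between -3.0 kcal/mol and -2.5 kcal/mol. Among these reactions a correction of -2.8 kcal/mol brought the electronic barrier to the one with zero-point energy, within a margin of 0.3 kcal/mol, in at least four cases in five. Here: 28.5 kcal/mol less 2.8 kcal/mol leaves 25.7 kcal/mol, against 25.7 kcal/mol computed: 0.0 kcal/mol apart, inside the margin.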